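Look at what the forecaster had on the desk for this case: the two structures, the bonds that change, the level, the medium and the question asked. It had no number of the calculation, neither an energy nor a distance. Here is the step as it saw it: `FC(F)/[CH:1]=[CH:8]/[CH2:5][B:9]1OCCO1>>FC(F)[C@H:1]([CH:8]=[CH2:5])[B:9]1OCCO1`. The step drawn here, read from left to right, is a 1,3-borotropic shift of an allylboron compound.

What can you read off that drawing for yourself? On the left the boron is bonded to C5, a methylene end, and a double bond joins C1 and C8. C1 carries the difluoromethyl group. The boron is part of a ring and bears two oxygens. On the right the boron is bonded to C1, and the double bond joins C8 and C5. So B9-C1 forms and B9-C5 breaks, while C5-C8 rises to a double bond and C8-C1 drops to a single bond. What does the drawing leave open? It tells you nothing of the height of the barrier, of the distances at the saddle point, or of how far each bond has come there.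

How would someone with only these structures reason? The forecaster pictured a cyclic transition state with the boron bridging C5 and C1 at once. It reasoned that the two oxygens would donate into the empty orbital on boron and blunt its Lewis acidity. The forecaster expected this to weaken the bridging contact. It argued that the barrier should therefore stand well above those of more acidic boranes. The forecaster thought that the difluoromethyl group would pull electron density away from C1. It reasoned that bond formation at that carbon would be harder and would lag a little behind cleavage. The forming bond should therefore be the longer of the two at the transition state. The forecaster judged that the two minima would be close in energy. It concluded that the transition state should lie near the middle of the path.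

Now to the calculation. One convention comes ahead of any energy: barriers are counted from the reactant at its lowest located minimum; unless something else is named they are given in electronic energy, in the gas phase, at PBE0-D3(BJ)/def2-SVP//B3LYP-D3(BJ)/def2-SVP.

How high is the climb? The calculation gives a barrier in electronic energy above the reactant at its lowest located minimum at PBE0-D3(BJ)/def2-SVP//B3LYP-D3(BJ)/def2-SVP in the gas phase that comes to 37.2 kcal/mol. The blind forecast of 31.0 kcal/mol for the barrier in electronic energy above the reactant at its lowest located minimum at PBE0-D3(BJ)/def2-SVP//B3LYP-D3(BJ)/def2-SVP in the gas phase was 6.2 kcal/mol too low.

And how do the two sides of the step compare? Here the computed value is a reaction energy in electronic energy between the separate, relaxed molecules of the two sides at PBE0-D3(BJ)/def2-SVP//B3LYP-D3(BJ)/def2-SVP in the gas phase that comes to 1.0 kcal/mol.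

Let us go to the geometry of the saddle point, which has a single imaginary frequency of 469i cm-1. What moves along that mode? Of the stretching of the two forming and breaking bonds in the imaginary mode, B9-C1 makes up 50%.

Take the forming bond next. It settles at B9-C1 at 1.58 Å at the product end of the path. The optimised structure places B9-C1 at 1.86 Å at the transition state. The forecast of 2.20 Å for B9-C1 was 0.34 Å too long.

Now look at the bond that breaks. It starts from B9-C5 at 1.58 Å at the reactant end of the path. In the optimised structure you find B9-C5 at 1.87 Å at the transition state. The forecast of 2.10 Å for B9-C5 was 0.23 Å too long. Set the two side by side: B9-C1 at the transition state, 1.86 Å, and B9-C5, 1.87 Å, are about the same.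

Two terms need defining for what comes next: by bond order is meant the Wiberg bond order in the IAO basis, by charge the IAO charge, at B3LYP-D3(BJ)/def2-SVP.

What happens on the atoms? The boron shows a charge of 0.50 e on B9 at the reactant end of the path, then a charge of 0.50 e on B9 at the transition state. The methylene end shows a charge of -0.40 e on C5 at the reactant end of the path, then a charge of -0.35 e on C5 at the transition state.

How far have the bonds come? For the two bonds to boron the computed structure has a B9-C1 bond order of 0.47 and a B9-C5 bond order of 0.48. The two carbon-carbon bonds of the chain stand at a C5-C8 bond order of 1.31 and a C8-C1 bond order of 1.24. In terms of progress, B9-C1 has covered 49% of the way to its product bond order, and B9-C5 has covered 50% of the way to its product bond order. The two forming and breaking bonds have made 49% of their change in bond order on average. B9-C5 and B9-C1 are about equally far along at the transition state, with a synchronicity of 1.00 at the transition state. The path has a single stage. The blind forecast that the transition state would be central holds: this is a central transition state.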